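Let us put the step on the board: `c1([C@H]2CN(S(=O)(c3cc(c([c:5]c3)N(C[CH:8]=[CH2:9])C(OCCCC)=O)CC)=O)C(N2)=O)ccccc1>>C(CCC)OC(=O)N1c2[c:5]([CH2:9][CH:8]C1)cc(S(N1C(=O)N[C@H](C1)c1ccccc1)(=O)=O)cc2CC`. We read the left side from C5 outward. C5 is a ring carbon drawn with no hydrogen, and it carries the radical. One of its neighbours is the ring carbon bearing the nitrogen; the other is a ring carbon with a hydrogen. That nitrogen also carries a butoxycarbonyl group and the allyl group, whose methylene links it to C8, and C8 is double-bonded to the terminal methylene carbon C9. An ethyl group stands on the ring on the far side of the nitrogen-bearing carbon, and the sulfonyl group has one ring carbon between it and C5.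

The change drawn is a closure of a six-membered ring by an aryl radical on an allyl group. Comparing the two sides, C9-C5 forms and C9-C8 drops to a single bond. In the product, the radical stands on C8.

How far apart are C9 and C5 at the saddle point? The calculation gives C9-C5 at 2.33 Å at the transition state, against C9-C5 measuring 1.51 Å at the product end. And what of the allyl double bond? Here we have C9-C8 measuring 1.32 Å at the path's reactant end, C9-C8 measuring 1.34 Å at the saddle point and C9-C8 measuring 1.49 Å in the path's last minimum.

Now we ask how high the step climbs and where it lands. For both questions, numbers mean gas-phase free energy (low modes treated after Grimme, 298 K, 1 atm), counted from the minimum on the reactant side. The geometries and energies come from OrbMol v2 (a neural network potential). The calculation gives this step a 4.7 kcal/mol barrier. For where it lands, we have a reaction energy of -39.5 kcal/mol, between the minima at either end. The path began from one starting conformer. The potential was fitted to ωB97M-V in def2-TZVPD.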